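Which bonds have to be made and broken in `CN(C)C(=O)[C:5]1=[CH:7][CH:4]=[CH:9][C@@H:3]1[SiH:2](C)C>>CN(C)C(=O)[C:5]1=[CH:3][C@@H:9]([SiH:2](C)C)[CH:4]=[CH:7]1`? The step drawn here, read from left to right, is a [1,5]-sigmatropic shift of a silyl group around a cyclopentadiene ring. Start at silicon: Si2-C9 forms and Si2-C3 breaks, and those are the two bonds that appear or vanish between the two sides.

What are you looking at on the left? The reactant has a five-membered carbon ring, and you can walk around it as C3, C5, C7, C4, C9 and back to C3. C3 is the one saturated ring carbon. It is a stereocentre as drawn, and it bears a hydrogen and the dimethylsilyl group, whose silicon, Si2, keeps its own hydrogen and two methyl groups. Its ring neighbours are C5 and C9. C5 carries the dimethylamide group through the carbonyl carbon, and C9 bears a hydrogen.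

Where are the double bonds? On the left they are C7-C5 and C9-C4, and both of them change. C7-C5 drops to a single bond, and C9-C4 drops to a single bond. C3-C5 rises to a double bond, and C4-C7 rises to a double bond. What about the ring bond that joins C3 and C9? It is drawn single on both sides, and these two atoms are direct neighbours.

And on the right? You have an isomer of the reactant in which C9 is the saturated stereocentre, bearing a hydrogen and the dimethylsilyl group, while C3 bears a hydrogen and the new double bond to C5, which still carries the dimethylamide group.

Gas phase, electronic energies, barriers from the reactant at its lowest located minimum; the geometries come from B3LYP-D3(BJ)/def2-SVP. -0.2 kcal/mol: by so much this step's barrier moves from B3LYP/def2-SVP, 15.7 kcal/mol, to B3LYP-D3(BJ)/def2-SVP, 15.5 kcal/mol. The class's own record, 212 steps computed alike: a median move of -0.4 kcal/mol, eight of ten from -1.1 kcal/mol to +0.4 kcal/mol: this step lies inside that span. Between B3LYP/def2-SVP and B3LYP-D3(BJ)/def2-SVP the class's median move is small, -0.4 kcal/mol: on a next step of this class computed alike it is the allowance that counts: 0.8 kcal/mol around the barrier at B3LYP/def2-SVP with the median added, as in eight of ten or more of these steps. Tried on this step: 15.3 kcal/mol expected, 15.5 kcal/mol found at B3LYP-D3(BJ)/def2-SVP: off by 0.2 kcal/mol, inside the allowance.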